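Let us put the step on the board: `C[C:7]1=[CH:2]C[CH:4]=[CH:8]1.c1coc([CH:9]=[O:3])n1>>C[C:7]1=[CH:8][C@@H:4]2C[C@H:2]1[O:3][C@H:9]2c1ncco1`. Two bonds form, C4-C9 and C2-O3. The drawing shows no bond lost outright, so the remaining changes are changes of bond order: C7-C2 drops to a single bond, C4-C8 drops to a single bond, C9-O3 drops to a single bond, and C8-C7 rises to a double bond. Look at the two partners. In `C[C:7]1=[CH:2]C[CH:4]=[CH:8]1` the methyl group stands on C7, and C2 and C4 are the two ring carbons joined to the methylene carbon. In `[O:3]=[CH:9]c1ncco1` the aldehyde carbon C9 carries the five-membered ring with its oxygen and nitrogen, and O3 is the aldehyde oxygen. The step drawn here, read from left to right, is a hetero-Diels-Alder reaction of a diene with a heterodienophile.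

We find the saddle point and the minima on both sides by optimisation at B3LYP-D3(BJ)/def2-SVP. At the saddle point the reacting atoms C2, C7, C8, C4, C9 and O3 form a ring of six atoms, and the shape is exo. Every other level we discuss is a single point on these geometries. So we have two questions on the board. How high is the saddle point, and what does the whole step release or cost? And how far do those two numbers differ from one level to the next?

Energies are given in electronic energy at B3LYP-D3(BJ)/def2-SVP in the gas phase and a barrier is counted from the separated molecules, unless something else is named. We start at the level of the geometries, where the calculation finds a barrier of 15.0 kcal/mol above the separated molecules, in electronic energy at B3LYP-D3(BJ)/def2-SVP in the gas phase. Across the whole step we then have a reaction energy of -10.5 kcal/mol between the separate, relaxed molecules of the two sides, in electronic energy at B3LYP-D3(BJ)/def2-SVP in the gas phase.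

Now we leave the geometries alone and turn to the single points. Let us take the level with the same basis set and a different functional. Its climb to the saddle point comes out as a barrier of 17.4 kcal/mol above the separated molecules, in electronic energy at ωB97X-D/def2-SVP//B3LYP-D3(BJ)/def2-SVP in the gas phase. For the step as a whole we read a reaction energy of -16.0 kcal/mol between the separate, relaxed molecules of the two sides, in electronic energy at ωB97X-D/def2-SVP//B3LYP-D3(BJ)/def2-SVP in the gas phase. Going from B3LYP-D3(BJ)/def2-SVP to ωB97X-D/def2-SVP//B3LYP-D3(BJ)/def2-SVP, in electronic energy in the gas phase, raises the barrier, counted from the separated molecules, by 2.4 kcal/mol.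

One level remains on our board, and it differs from the geometries' own level in both functional and basis set. Here the climb comes out as a barrier of 19.0 kcal/mol above the separated molecules, in electronic energy at M06-2X/def2-TZVP//B3LYP-D3(BJ)/def2-SVP in the gas phase. The step as a whole comes to a reaction energy of -12.5 kcal/mol between the separate, relaxed molecules of the two sides, in electronic energy at M06-2X/def2-TZVP//B3LYP-D3(BJ)/def2-SVP in the gas phase. Going from B3LYP-D3(BJ)/def2-SVP to M06-2X/def2-TZVP//B3LYP-D3(BJ)/def2-SVP, in electronic energy in the gas phase, raises the barrier, counted from the separated molecules, by 4.0 kcal/mol.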